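Which groups sit on the reacting atoms of the reactant, `N#Cc1ccc([C:3]2=[C:4](C(F)(F)F)[CH2:5][S:9](=O)(=O)[CH2:1]2)cc1`? The ring carbon C3 carries a benzene ring, and that benzene ring bears a cyano group para to C3. Its neighbour C4 carries a trifluoromethyl group. C3 and C4 are joined by a carbon-carbon double bond.

What makes up the rest of the ring? C1 and C5 are methylene carbons, each with two hydrogens; C1 stands on C3, and C5 stands on C4. Each of them is also bonded to S9, the sulfur of a sulfonyl group with two doubly bonded oxygens. The ring counts five atoms: C1, C3, C4, C5 and S9.

What does the whole step look like as drawn? It is `N#Cc1ccc([C:3]2=[C:4](C(F)(F)F)[CH2:5][S:9](=O)(=O)[CH2:1]2)cc1>>N#Cc1ccc([C:3]([C:4](C(F)(F)F)=[CH2:5])=[CH2:1])cc1.O=[S:9]=O`. As drawn, from left to right, this step is a cheletropic loss of sulfur dioxide from a 3-sulfolene to a diene.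

Which bonds to sulfur change? C5-S9 breaks, and C1-S9 breaks. These are the two bonds that hold S9 in the ring. S9 leaves with its two oxygens as sulfur dioxide, `O=S=O`.

What changes among the carbons of the ring? C5-C4 rises to a double bond. C3-C1 rises to a double bond. C4-C3 drops to a single bond.

What is new in the organic product? The diene `[CH2:1]=[C:3]([C:4](=[CH2:5])C(F)(F)F)c1ccc(C#N)cc1` is an open chain with a pair of carbon-carbon double bonds, each ending in a methylene carbon: C1 on C3, and C5 on C4. C3 keeps the benzene ring with its cyano group, and C4 keeps the trifluoromethyl group.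

Barriers from the reactant at its lowest located minimum, in electronic energy, in the gas phase, on geometries optimised at B3LYP-D3(BJ)/def2-SVP. +6.3 kcal/mol: by so much this step's barrier moves from B3LYP-D3(BJ)/def2-SVP, 19.5 kcal/mol, to B3LYP-D3(BJ)/def2-TZVP, 25.8 kcal/mol. Its class, 477 steps computed alike, has a median of +5.2 kcal/mol for that change, with eight of ten from +3.7 kcal/mol to +6.3 kcal/mol: this step lies at the upper edge of that span. What to allow for on a next step of this class computed alike: 1.5 kcal/mol around the barrier at B3LYP-D3(BJ)/def2-SVP with the class's median added, as in eight of ten or more of these steps. For this step too the sum came within the allowance: 24.7 kcal/mol, 1.1 kcal/mol from its barrier at B3LYP-D3(BJ)/def2-TZVP. B3LYP-D3(BJ)/def2-TZVP puts this step's barrier too low: on the same geometries ωB97M-V/def2-TZVP gives 33.7 kcal/mol.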